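`C[C:3](=O)[O:8]/[C:6](C)=[CH:2]\[C:7](C)=[N:1]\C1CC1>>C[C:3](=O)[N:1](C1CC1)/[C:7](C)=[CH:2]\[C:6](C)=[O:8]`

`CC/[N:1]=[C:7](C)/[CH:2]=[C:6](/C)[O:8][C:3](C)=O>>CC[N:1](/[C:7](C)=[CH:2]\[C:6](C)=[O:8])[C:3](C)=O`

As drawn, from left to right, either reaction is a 1,5-shift of an acyl group from oxygen to nitrogen.

The single change between the two structures is the group on N1: a cyclopropyl ring in the cyclopropyl member, an ethyl group in the ethyl member. The rest of the drawing is the same in both. Each reactant is an open chain running N1, C7, C2, C6, O8, with an acetyl group on O8 at its end. C7 and C6 each carry a methyl group, and C2 carries one hydrogen. N1 is an imine nitrogen, double-bonded to C7; C2 and C6 share a carbon-carbon double bond; O8 is the ester oxygen of an enol acetate, and C3 is the carbonyl carbon of the acetyl group. In both reactions N1-C3 forms and O8-C3 breaks. As drawn, N1-C7 drops to a single bond, C7-C2 rises to a double bond, C2-C6 drops to a single bond and C6-O8 rises to a double bond. The varied group sits directly on N1, an atom that gains a bond, and stays there from reactant to product. Each product is an amide: N1 carries the acetyl group, the varied group and C7. The chain from C7 runs through C2 and ends at C6 in a ketone, with O8 as its carbonyl oxygen.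

Gaps of 1.0 kcal/mol or less are left uncalled; the two barriers have the same kind of zero: the reactant at its lowest located minimum; each structure is the one optimised at B3LYP-D3(BJ)/def2-SVP, whatever the level of its energy; every barrier below is an electronic energy in the gas phase.

The barriers at B3LYP-D3(BJ)/def2-SVP are 8.2 kcal/mol for the cyclopropyl member and 5.4 kcal/mol for the ethyl member; the gap is 2.8 kcal/mol, and the lower barrier is the ethyl member's.

The cyclopropyl member's barrier stands at 9.6 kcal/mol and the ethyl member's at 7.9 kcal/mol at ωB97M-V/def2-TZVP; the gap is 1.7 kcal/mol, and the lower barrier is the ethyl member's.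

The cyclopropyl member's barrier moves by +1.4 kcal/mol from B3LYP-D3(BJ)/def2-SVP to ωB97M-V/def2-TZVP, the ethyl member's by +2.5 kcal/mol; the gap, the ethyl member's barrier less the cyclopropyl member's, goes from -2.8 kcal/mol to -1.7 kcal/mol: a move of 1.1 kcal/mol.

Taking the counted pairs of the class together, 171 pairs of 150 reactions, barriers move by 2.8 kcal/mol in the median, gaps by 0.5 kcal/mol, each taken without its sign; in eight of ten pairs the gap moves by 1.2 kcal/mol at most; among the 103 pairs with a called gap at B3LYP-D3(BJ)/def2-SVP the order is the same at ωB97M-V/def2-TZVP for 93, the other way round for none and too close to call for 10; this pair is among those counted.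

Should a further pair of this class come up, the gap at B3LYP-D3(BJ)/def2-SVP stands for the gap at ωB97M-V/def2-TZVP, give or take 1.2 kcal/mol in eight cases of ten; a single barrier is another matter: its median move, 2.8 kcal/mol, is at least twice the gap's, 0.5 kcal/mol; these numbers leave aside how near either level comes to the truth.

This pair's gap moves by 1.1 kcal/mol, within the allowance of 1.2 kcal/mol; the order of the two holds, with the ethyl member the lower at B3LYP-D3(BJ)/def2-SVP as at ωB97M-V/def2-TZVP.

How often such an estimate holds was counted on some computed cases of the class; for further cases it may hold less often.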